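`[CH2:4]=[S+:3][O-:8].O=C(C1CC1)[CH:2]=[CH2:5]`

Study notes, sulfine step. Five atoms make up the ring in which the bonds change: C4, S3, O8, C5 and C2. The step as drawn is `[CH2:4]=[S+:3][O-:8].O=C(C1CC1)[CH:2]=[CH2:5]>>O=C(C1CC1)[C@H:2]1[CH2:4][S:3][O:8][CH2:5]1`. The step drawn here, read from left to right, is a 1,3-dipolar cycloaddition of a sulfine (a thiocarbonyl oxide) to an alkene.

Going through the left side atom by atom. The sulfine `[CH2:4]=[S+:3][O-:8]` has C4 as a methylene end, doubly bonded to S3, and S3 is singly bonded to O8. The formal plus charge stands on S3 and the formal minus charge on O8. The alkene `[CH2:5]=[CH:2]C(=O)C1CC1` has the terminal methylene C5 doubly bonded to C2. C2 also carries the carbonyl group, and the carbonyl carbon carries the cyclopropyl ring. That ketone part stays outside the new ring.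

Now the right side. Walking round the ring of the product `O=C(C1CC1)[C@@H:2]1[CH2:5][O:8][S:3][CH2:4]1` gives C2, C4, S3, O8, C5 and back to C2. Sulfur and oxygen are now neighbours in a neutral ring, and C2 is a stereocentre. Two bonds form: C4-C2 and O8-C5. C4-S3 drops to a single bond. C2-C5 drops to a single bond as well. The transition state is exo and s-trans, with the oxygen of the carbonyl group on C2 on the side of its bond to C2 away from the double bond C2-C5.

Conventions for everything below: the level is B3LYP-D3(BJ)/def2-SVP in the gas phase and the energies are given in electronic energy, unless something else is named; a barrier is counted from the complex of the two partners. The bond orders are of Wiberg's kind, in the IAO basis and the charges are IAO charges.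

Where does the transition state lie? The transition state lies at 47% of the stretch of the path in which the bonds change. Judged by how far the bond changes have come, the transition state is early.

What do C4-C2 and O8-C5 look like at that point? 47% into the stretch of the path in which the bonds change, the electronic energy at B3LYP-D3(BJ)/def2-SVP in the gas phase stands at 16.5 kcal/mol above the complex of the two partners; C4-C2 is 2.30 Å long (bond order 0.34), O8-C5 is 2.05 Å long (0.38). O8-C5 and C4-C2 are about equally far along at the transition state. The path has a single stage.

How high is the climb from the complex? The climb comes out as a 16.5 kcal/mol barrier in electronic energy above the complex of the two partners at B3LYP-D3(BJ)/def2-SVP in the gas phase, and right beside it stands a 23.6 kcal/mol barrier in electronic energy above the complex of the two partners at ωB97M-V/def2-TZVP//B3LYP-D3(BJ)/def2-SVP in the gas phase.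

What do the same two bonds, C4-C2 and O8-C5, look like on the product side of the saddle point? 97% into the stretch of the path in which the bonds change, the electronic energy at B3LYP-D3(BJ)/def2-SVP in the gas phase stands at 24.2 kcal/mol below the complex of the two partners; C4-C2 is 1.72 Å long (bond order 0.91), O8-C5 is 1.52 Å long (0.92). The point at 97% of that stretch is not the path's end: its energy stands 11.4 kcal/mol above the minimum at the product end of the path. For the whole step, the calculation has a -35.6 kcal/mol reaction energy in electronic energy between the minima at the two ends of the path at B3LYP-D3(BJ)/def2-SVP in the gas phase. A basis as small as def2-SVP describes oxidised sulfur poorly. With the geometries unchanged, a better level, ωB97M-V/def2-TZVP, gives this step a reaction energy of -30.2 kcal/mol.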